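`C[N-:1][N+:4]#[C:7]C(F)(F)F.C=CC[CH:9]=[CH2:5]`

Start with the ring of atoms in which the bonds change: at the transition state of this step the reacting atoms form a ring of five atoms, N1, N4, C7, C9 and C5. Where do these five atoms come from? You can read that from the reaction as drawn: `C[N-:1][N+:4]#[C:7]C(F)(F)F.C=CC[CH:9]=[CH2:5]>>C=CC[C@@H:9]1[C:7](C(F)(F)F)=[N:4][N:1](C)[CH2:5]1`. One partner, `C[N-:1][N+:4]#[C:7]C(F)(F)F`, is a nitrile imine, and its reacting chain runs N1, N4, C7. N1 bears a methyl group and the formal negative charge, N4 bears the formal positive charge, and C7 bears the trifluoromethyl group and is joined to N4 by a triple bond as drawn. The other partner, `C=CC[CH:9]=[CH2:5]`, is a five-carbon diene with two terminal double bonds and one methylene group between them. C9 and C5 are the two carbons of one of those double bonds: C5 is a methylene end, and C9 carries the chain that leads to the other double bond.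

What has to happen to reach the product, `C=CC[C@H:9]1[CH2:5][N:1](C)[N:4]=[C:7]1C(F)(F)F`? Compare the two sides and you find two new bonds, C7-C9 and N1-C5. Which end goes where? C7, with its trifluoromethyl group, bonds to the inner carbon C9, and N1, with its methyl group, bonds to the methylene end C5. C7-N4 drops to a double bond, and C9-C5 drops to a single bond. N1-N4 is a single bond as drawn on both sides. The product is a five-membered ring and carries no formal charges.

How high is the barrier for this step?

No structure was relaxed in a solvent: each number there rests on single points at the gas-phase geometries and is set against the gas phase; energies are electronic, at B3LYP-D3(BJ)/def2-SVP, the barrier counted from the complex of the two partners; 0.5 kcal/mol or less counts as about the same. For this addition the calculation finds a barrier of 8.5 kcal/mol in the gas phase. The trifluoromethyl group stays on C7 and the methyl group stays on N1 throughout the step. With the conductor-like model, acetonitrile raises the barrier by 0.3 kcal/mol; toluene raises it by 0.2 kcal/mol: both count as about the same as in the gas phase. With SMD, acetonitrile raises the barrier by 0.1 kcal/mol; toluene lowers it by 0.2 kcal/mol: both count as about the same as in the gas phase. The terminal double bond at the other end of the chain stands in the product as it stands in the diene. The conductor-like model and SMD lie within 0.5 kcal/mol of each other in the barrier, for each solvent. The charges are IAO charges. The labelled atoms are N1 and N4 of the nitrile imine, C7 with its trifluoromethyl group, and C9 and C5 of the reacting double bond of the diene; at them C7-C9 and N1-C5 form, C7-N4 drops to a double bond and C9-C5 drops to a single bond. At the transition state the labelled atoms bear 0.20 e less charge, signs aside, than at the reactant end of the path. In every 100 steps computed alike whose labelled atoms bear over 0.10 e less charge, signs aside, at the transition state, acetonitrile in the conductor-like model lowers the barrier in 31, raises it in 32 and leaves it about the same in 37: this step belongs to the 37 with about the same barrier; in SMD acetonitrile leaves this step's barrier about the same.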